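`[Pd+:6](<-[OH:2][B-:4]([c:3]1sccc1)(O)O)([c:1]1nn([C@@H]2O[C@@H]([C@@H](O)C2)CO)c2c1c(ncn2)N)<-[P:5](C(C)(C)C)(c1ccccc1-c1ccccc1)C(C)(C)C`

I start with the aryl groups. The thienyl ring holds B4 at C3, the carbon beside its sulfur. The pyrazolopyrimidine ring system holds Pd6 at C1, and it also carries an amino group and, on a nitrogen, a sugar ring.

I write out the step: `[Pd+:6](<-[OH:2][B-:4]([c:3]1sccc1)(O)O)([c:1]1nn([C@@H]2O[C@@H]([C@@H](O)C2)CO)c2c1c(ncn2)N)<-[P:5](C(C)(C)C)(c1ccccc1-c1ccccc1)C(C)(C)C>>[Pd:6]([c:3]1cccs1)(<-[OH:2][B:4](O)O)(<-[P:5](c1ccccc1-c1ccccc1)(C(C)(C)C)C(C)(C)C)[c:1]1c2c(n([C@H]3C[C@@H]([C@@H](CO)O3)O)n1)ncnc2N`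

The step is the transmetalation of an aryl boronate to palladium. Pd6 also holds O2, and O2 links the metal to B4. The other oxygens on B4 are hydroxy groups. The source of both energies and geometries is the neural network potential OrbMol v2. The thienyl ring is the group that moves. The bond Pd6-C3 is completed, and C3-B4 is lost. At the start C3 is bound to B4 and already reaches the fourth site on Pd6. Pd6 carries biphenylyl di-tert-butylphosphine through P5. Only this step of the coupling was computed, starting from the bound boronate.

The drawing leaves me with questions. How far along is the new bond at the top of the climb? Pd6-C3 passes from 2.30 Å through 2.11 Å at the transition state to 2.03 Å. How much of the old bond is gone by then? In the form it leaves C3-B4 is 1.67 Å, at the transition state 2.03 Å. The angle Pd6-C3-B4 goes from 82° in the form it leaves to 77° at the transition state. Where do the groups on the metal stand at that point? At the saddle point C3 stands opposite P5, and O2 opposite C1. Does the line through the metal stay straight? The angle C1-Pd6-O2 passes from 167° through 165° at the saddle point to 166°. What happens at boron as the ring departs? At the saddle point the total of the angles between the oxygens at B4 comes to 346°; it is 330° in the form it leaves and 360° in the form it reaches. B4-O2 runs from 1.53 Å in the form it leaves to 1.46 Å at the transition state and to 1.40 Å in the form it reaches. Does the phosphine keep its grip on the metal? In the form it leaves Pd6-P5 is 2.31 Å, at the saddle point 2.37 Å, in the form it reaches 2.43 Å. The potential approximates ωB97M-V in def2-TZVPD.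

How high is the climb, and where does it end? Gas-phase electronic energy is meant, measured from the starting form, except where stated. I find that the step costs a 7.8 kcal/mol barrier in electronic energy, and a barrier of 6.0 kcal/mol in free energy at 298 K, low modes after Grimme goes with it. The path started from one starting conformer. I also read a barrier of 12.0 kcal/mol in electronic energy for the way back. The second minimum sits 4.2 kcal/mol below the first in electronic energy. In free energy at 298 K the end lies at -5.5 kcal/mol against the start.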